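Here is the drawing, with the reacting atoms labelled: `Br[C:6]#[N+:2][O-:8].CC(C)/[CH:9]=[CH:1]/C>>CC(C)[C@H:9]1[C:6](Br)=[N:2][O:8][C@@H:1]1C`. Bromine sits directly on C6, and C6 has nothing else on it but N2. N2 holds O8, with the formal plus charge on N2 and the formal minus charge on O8. In the other partner, C9 carries an isopropyl group and one hydrogen, while C1 carries a methyl group and one hydrogen.

As drawn, from left to right, this step is a 1,3-dipolar cycloaddition of a nitrile oxide to an alkene.

Two bonds have to form, C6-C9 and O8-C1. So the new carbon-carbon bond joins the carbon that bears bromine to the carbon that bears the isopropyl group, and the new carbon-oxygen bond joins O8 to the carbon that bears the methyl group. The product as drawn has a five-membered ring. Bromine stays on C6, the isopropyl group stays on C9 and the methyl group stays on C1. C6-N2 is drawn triple on the left and double on the right, and C9-C1 drops to a single bond. Both C9 and C1 are drawn with a defined configuration in the product.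

Before following the atoms, a note on the numbers: what follows is electronic energy at B3LYP-D3(BJ)/def2-SVP in the gas phase, with each barrier counted from the complex of the two partners, wherever nothing else is named. Also, the bond orders are of Wiberg's kind, in the IAO basis.

Take C6 and C9, then O8 and C1. At 2% of the stretch of the path in which the bonds change, the electronic energy at B3LYP-D3(BJ)/def2-SVP in the gas phase is 7.1 kcal/mol above the complex of the two partners, with C6-C9 at 2.58 Å (bond order 0.06), O8-C1 at 2.69 Å (0.05).

Where does the transition state lie? The transition state comes at 26% of the stretch of the path in which the bonds change.

How far have the two new bonds come there? The two forming bonds have made 22% of their change in bond order at the transition state, on average: by that measure (under 40% early, over 60% late) it is early; where it lies on the way, in per cent of the stretch, is another measure.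

How high is that transition state? The calculation gives a barrier of 10.7 kcal/mol in electronic energy above the complex of the two partners at B3LYP-D3(BJ)/def2-SVP in the gas phase. Beside it stands a barrier of 14.0 kcal/mol in electronic energy above the complex of the two partners at ωB97M-V/def2-TZVP//B3LYP-D3(BJ)/def2-SVP in the gas phase.

Along the path the bonds change in one stage.

What do C6-C9 and O8-C1 look like on the other side of the barrier? At 48% of the stretch of the path in which the bonds change, the electronic energy at B3LYP-D3(BJ)/def2-SVP in the gas phase is 5.1 kcal/mol above the complex of the two partners, with C6-C9 at 1.99 Å (bond order 0.57), O8-C1 at 2.25 Å (0.39). The point at 48% of that stretch is not the path's end: its energy stands 52.9 kcal/mol above the minimum at the product end of the path. The step as a whole comes with a -47.8 kcal/mol reaction energy in electronic energy between the minima at the two ends of the path at B3LYP-D3(BJ)/def2-SVP in the gas phase. On the same geometries the more reliable ωB97M-V/def2-TZVP gives this step a reaction energy of -56.9 kcal/mol.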